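`C[N+:4](=[CH2:1])[N-:7]C(=O)C(F)(F)F.c1cc([C:9]#[CH:3])ccn1`

Two bonds have to be made, C1-C9 and N7-C3. As drawn, C1-N4 drops to a single bond, and C9-C3 goes from a triple to a double bond. The whole change is `C[N+:4](=[CH2:1])[N-:7]C(=O)C(F)(F)F.c1cc([C:9]#[CH:3])ccn1>>C[N:4]1[CH2:1][C:9](c2ccncc2)=[CH:3][N:7]1C(=O)C(F)(F)F`.

In the left partner, C1 is a methylene end, doubly bonded to N4, which bears a methyl group and the formal positive charge. N4 is joined to N7, which bears the formal negative charge and an acyl group ending in a trifluoromethyl group. In the right partner, C3 and C9 are the two carbons of the triple bond: C3 carries a hydrogen, and C9 carries a pyridine ring, attached at the ring carbon opposite the ring nitrogen. The two new bonds therefore pair C1 with C9 and N7 with C3, and the chain C1, N4, N7 is closed across these two carbons. The product holds a new ring of five atoms. In it, C1 is a methylene group bonded to C9, and C3 keeps its hydrogen and is bonded to N7.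

As drawn, from left to right, this step is a 1,3-dipolar cycloaddition of an azomethine imine to an alkyne.

The structures leave the energies open, and the path has to supply them. Two conventions come in here. The level is B3LYP-D3(BJ)/def2-SVP in the gas phase and the energies are given in electronic energy, unless something else is named; a barrier is counted from the complex of the two partners. The bond orders are of Wiberg's kind, in the IAO basis.

Where does the transition state lie? 38% of the stretch of the path in which the bonds change lies before the transition state. The atoms to look at there are C1 and C9, and N7 and C3: 38% of the way along the stretch of the path in which the bonds change the electronic energy at B3LYP-D3(BJ)/def2-SVP in the gas phase lies 11.2 kcal/mol above the complex of the two partners; C1-C9 measures 2.28 Å (bond order 0.27), N7-C3 measures 2.17 Å (0.30).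

How high is the barrier that C1, C9, N7 and C3 have to pass? The calculation finds a barrier in electronic energy above the complex of the two partners at B3LYP-D3(BJ)/def2-SVP in the gas phase that comes to 11.2 kcal/mol. Beside it stands a barrier in electronic energy above the complex of the two partners at ωB97M-V/def2-TZVP//B3LYP-D3(BJ)/def2-SVP in the gas phase that comes to 14.2 kcal/mol.

How far have the bond changes come at the transition state? Judged by how far the bond changes have come at the transition state, 27% on average (under 40% early, over 60% late), the transition state is early; the per cent of the stretch says where it lies on the way, which is another measure.

The atoms C1, C9, N7 and C3 stay in view from here on. Along the path the bonds change in one stage. What do C1-C9 and N7-C3 look like near the close of the stretch? 99% of the way along the stretch of the path in which the bonds change the electronic energy at B3LYP-D3(BJ)/def2-SVP in the gas phase lies 38.3 kcal/mol below the complex of the two partners; C1-C9 measures 1.53 Å (bond order 0.96), N7-C3 measures 1.47 Å (1.03). The point at 99% of that stretch is not the path's end: its energy stands 19.4 kcal/mol above the minimum at the product end of the path. This step has a reaction energy of -57.7 kcal/mol in electronic energy between the minima at the two ends of the path at B3LYP-D3(BJ)/def2-SVP in the gas phase.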